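Take the drawing and read what sits on the reacting atoms: `C1CO[B:6]([CH2:8][CH:7]=[CH2:2])O1.c1csc([CH:4]=[O:9])c1>>c1csc([C@H:4]([CH2:2][CH:7]=[CH2:8])[O:9][B:6]2OCCO2)c1`. The molecule on the left is an allyl boronic ester of ethylene glycol. Boron, B6, sits in a five-membered ring with two oxygens and two methylene carbons, and its one remaining substituent is the allyl group. That group is a chain of three carbons: C8 is the methylene carbon on boron, C7 is the middle carbon with one hydrogen, and C2 is the methylene end of the double bond. The second molecule is an aldehyde on a thiophene ring. C4 is the aldehyde carbon, and it carries one hydrogen, its double-bonded oxygen O9, and the ring carbon next to sulfur. The step drawn here, read from left to right, is an allylboration of an aldehyde.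

Now the bookkeeping, atom by atom. Two new bonds are needed. C2-C4 forms, joining the methylene end of the double bond to the aldehyde carbon. B6-O9 forms, joining boron to the aldehyde oxygen. One bond breaks: C8-B6, which takes boron off the allyl chain. The other three changes are in bond order. O9-C4 drops to a single bond. C2-C7 drops to a single bond. C7-C8 rises to a double bond. Every one of these bonds lies between neighbours in one loop of atoms: B6 to O9, O9 to C4, C4 to C2, C2 to C7, C7 to C8, and C8 back to B6.

The product is `[CH2:8]=[CH:7][CH2:2][C@H:4]([O:9][B:6]1OCCO1)c1cccs1`. Boron now carries three oxygens: the two of its unchanged five-membered ring, and O9. C4 now carries four different groups: hydrogen, O9, the thiophene ring and C2, and the drawing gives this carbon one defined configuration. The chain on C4 runs from the methylene C2 through C7 to C8, which is now the methylene end of the double bond. The thiophene ring and the glycol ring come through the step as drawn on the left. At the saddle point the reacting atoms B6, O9, C4, C2, C7 and C8 form a ring of six atoms, in a chair shape.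

How far a bond has come means the share that it has made of its change in Wiberg bond order between the path's two ends; energies are electronic, at B3LYP-D3(BJ)/def2-SVP, in the gas phase, counted from the complex of the two partners. The step has a barrier of 13.5 kcal/mol and a reaction energy of -24.3 kcal/mol. The saddle point has C2-C4 at 2.19 Å (bond order 0.35), B6-O9 at 1.51 Å (bond order 0.76) and C8-B6 at 1.76 Å (bond order 0.63). There the three forming and breaking bonds have come 45% of their way on the mean; in its class, 67 steps computed alike, the median is 38% and eight of ten lie between 29% and 45%: this step lies at the upper edge of that span, within a point of its end. Halved at the median of their reaction energies, -36.4 kcal/mol, these steps show a median of 34% at the saddle points of the more downhill half and of 43% in the other half: in this class the bonds have come less far at the saddle points of the more downhill steps; this step is of the less downhill half. Beside two other classes computed alike, from the most downhill on, each with its median reaction energy and the median of how far the bonds have come at its saddle points: this step's class, 67 steps: -36.4 kcal/mol, 38%; a rearrangement of an isocyanide to a nitrile, 195 steps: -19.3 kcal/mol, 61%; a loss of dihydrogen from a cyclohexa-1,4-diene to an arene, 45 steps: -3.4 kcal/mol, 47%. Within 9 points of the median of this step's class: there lie eight of ten or more of its steps, and so much a next step of the class has to allow for; less far the more downhill that next step is.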